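Student: What happens to the bonds in `CO[C@H:4]1[CH2:5][C:7](C(F)(F)F)=[N:9]1>>CO/[CH:4]=[N:9]/[C:7](C(F)(F)F)=[CH2:5]`, and what does the step cost?

Tutor: Start with the bonds, and read them off the two drawings. As drawn, C5-C4 breaks, and no bond forms between atoms that were apart. That one break reorganises what stays: C5-C7 rises to a double bond, N9-C4 rises to a double bond, and C7-N9 drops to a single bond.

Now look at the neighbours. C4 carries the methoxy group and one hydrogen. C5 is a methylene, joined to C4 and C7. C7 carries the trifluoromethyl group. The reactant is a four-membered ring holding one nitrogen, and the product is an open chain.

As drawn, from left to right, this step is a four-electron ring opening of a 1-azetine.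

For the rest of this answer, the bond orders are of Wiberg's kind, in the IAO basis and the charges are IAO charges. Let us take the open questions in turn. How long has the breaking bond become at the transition state? How far has it gone, and where do the bonds around it stand? What happens to the charge on its two carbons? Where between reactant and product does that structure lie? How high is it, and where does the step end?

Take the breaking bond. Along the path, the calculation has a C5-C4 distance of 1.57 Å at the reactant end of the path, and then a C5-C4 distance of 2.04 Å at the transition state. At that same structure, the breaking bond shows a C5-C4 bond order of 0.54. C5-C4 has made 45% of its change in bond order. Around the ring, the saddle point shows a C5-C7 bond order of 1.29, an N9-C4 bond order of 1.21 and a C7-N9 bond order of 1.58. Along the path the bonds change in one stage. Placing the structure on the path, this is a central transition state. This saddle point has a single imaginary frequency of 617i cm-1.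

Next come the two carbons of the breaking bond, each taken from reactant to saddle point. On the methylene side the computed values are C5 with a charge of -0.32 e at the reactant end of the path and C5 with a charge of -0.39 e at the transition state. On the side of the methoxy group they are C4 with a charge of 0.21 e at the reactant end of the path and C4 with a charge of 0.23 e at the transition state.

Now for the height of the climb. Energies are given in electronic energy at B3LYP-D3(BJ)/def2-SVP in the gas phase, unless something else is named, and a barrier is counted from the reactant at its lowest located minimum. Keeping the structures of the saddle point and of the minima on both sides as B3LYP-D3(BJ)/def2-SVP gave them, the barrier in electronic energy above the reactant at its lowest located minimum in the gas phase is 21.5 kcal/mol at B3LYP-D3(BJ)/def2-SVP, 24.8 kcal/mol at M06-2X/6-31G(d), 23.4 kcal/mol at PBE0-D3(BJ)/def2-TZVP and 25.0 kcal/mol at ωB97X-D/def2-TZVP.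

And with a solvent around the molecule? Going from the gas phase to the SMD (solvation model based on density) continuum model of acetonitrile at B3LYP-D3(BJ)/def2-SVP, in electronic energy, moves the barrier, counted from the reactant at its lowest located minimum, by 0.6 kcal/mol, which counts as about the same.

Last, the end of the step: the open chain lies at a -21.1 kcal/mol reaction energy in electronic energy between the separate, relaxed molecules of the two sides at B3LYP-D3(BJ)/def2-SVP in the gas phase.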